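Start with what sits where in the drawing: `c1ccc([CH:7]=[N+:9]=[N-:6])cc1.COC[C:3]#[CH:4]>>COC[C:3]1=[CH:4][N:6]=[N:9][C@H:7]1c1ccccc1`. On the diazo side, C7 carries a phenyl ring and one hydrogen and is bonded to N9, the central nitrogen, which has the formal plus charge; N6 is the terminal nitrogen, with the formal minus charge. On the alkyne side, C3 is the inner carbon and carries the methoxymethyl group; C4 is the terminal carbon and has its one hydrogen.

The step drawn here, read from left to right, is a 1,3-dipolar cycloaddition of a diazo compound to an alkyne.

Now the bonds, with a note for later me: by bond order is meant the Wiberg bond order in the IAO basis, by charge the IAO charge. As drawn, C7-C3 forms and N6-C4 forms, so the carbon with the phenyl ring meets the carbon with the methoxymethyl group, and the terminal nitrogen meets the terminal carbon. C3-C4 drops to a double bond and C7-N9 drops to a single bond. The product is a five-membered ring of three carbons and two nitrogens. In that ring C3 and C4 are joined by a double bond, N6 and N9 are joined by a double bond, and C7 is the one saturated ring atom, with its phenyl ring and its hydrogen on it.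

Convention for everything below: unless something else is named, an energy here is an electronic energy at B3LYP-D3(BJ)/def2-SVP in the gas phase and a barrier is counted from the complex of the two partners.

Along the path, look at C7-C3 and N6-C4. 2% of the way along the stretch of the path in which the bonds change, the electronic energy at B3LYP-D3(BJ)/def2-SVP in the gas phase lies 9.2 kcal/mol above the complex of the two partners; C7-C3 measures 2.61 Å (bond order 0.06), N6-C4 measures 2.58 Å (0.06).

Where does the transition state lie? The transition state lies at 33% of the stretch of the path in which the bonds change.

How high does it stand? The calculation has a barrier of 17.0 kcal/mol at B3LYP-D3(BJ)/def2-SVP in the gas phase, in electronic energy, above the complex of the two partners. Right beside it stands a barrier of 18.7 kcal/mol at ωB97M-V/def2-TZVP//B3LYP-D3(BJ)/def2-SVP in the gas phase, in electronic energy, above the complex of the two partners.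

How far have the two forming bonds come at the transition state? At the transition state the two forming bonds stand, on average, at 27% of their change in bond order; under 40% counts as early and over 60% as late, so it is early; the per cent of the stretch measures something else, the place on the way. Along the path the bonds change in one stage.

Back to C7-C3 and N6-C4. 49% of the way along the stretch of the path in which the bonds change, the electronic energy at B3LYP-D3(BJ)/def2-SVP in the gas phase lies 12.3 kcal/mol above the complex of the two partners; C7-C3 measures 2.05 Å (bond order 0.53), N6-C4 measures 2.10 Å (0.50). The point at 49% of that stretch is not the path's end: its energy stands 56.2 kcal/mol above the minimum at the product end of the path. The step comes out with a -43.9 kcal/mol reaction energy at B3LYP-D3(BJ)/def2-SVP in the gas phase, in electronic energy, between the minima at the two ends of the path.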